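The reactant `C[C:1]1=[CH:4][CH2:9][CH:7]=[N:6]1` is a ring of four carbons and one nitrogen. C1 carries a methyl group and is joined to the nitrogen N6 and to the ring carbon C4. C4 bears one hydrogen and is drawn with a double bond to C1. C9 is a methylene group between C4 and C7. C7 bears one hydrogen and is drawn with a double bond to N6.

What has to change to reach `C[C:1](=[N+:6]=[CH-:7])[CH:4]=[CH2:9]`? C9-C7 breaks, and the ring opens into a chain. C9-C4 rises to a double bond, so C9 ends as the methylene end of a vinyl group. C1-C4 drops to a single bond, and C1-N6 rises to a double bond. The methyl group stays on C1. In the product as drawn, N6 holds a formal positive charge between two double bonds, and C7 holds a formal negative charge at the end of the chain.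

What do the reacting atoms look like at the saddle point? There they form a ring of five atoms. The saddle point and the minima on both sides of it were optimised at B3LYP-D3(BJ)/def2-SVP in the gas phase, and the other levels are single points on those geometries.

How high is the climb to this saddle point, and how does the number move from one level to the next? A convention comes before any energy: energies are given in electronic energy at B3LYP-D3(BJ)/def2-SVP in the gas phase, unless something else is named, and a barrier is counted from the minimum at the reactant end of the path.

Which barrier does each level give? According to the calculations, with the saddle point and the minima on both sides kept as optimised at B3LYP-D3(BJ)/def2-SVP, the barrier in electronic energy above the minimum at the reactant end of the path in the gas phase comes to 56.1 kcal/mol at B3LYP/def2-SVP, 61.3 kcal/mol at M06-2X/def2-TZVP, 61.8 kcal/mol at ωB97M-V/def2-TZVP and 55.7 kcal/mol at B3LYP-D3(BJ)/def2-SVP.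

What does the ring opening cost between its two end minima? For the geometry's own level the calculation gives a reaction energy of 43.1 kcal/mol in electronic energy between the minima at the two ends of the path at B3LYP-D3(BJ)/def2-SVP in the gas phase. Taking the same functional in its plain form, the calculation gives a reaction energy of 42.8 kcal/mol in electronic energy between the minima at the two ends of the path at B3LYP/def2-SVP//B3LYP-D3(BJ)/def2-SVP in the gas phase. The next functional gives a reaction energy of 48.5 kcal/mol in electronic energy between the minima at the two ends of the path at M06-2X/def2-TZVP//B3LYP-D3(BJ)/def2-SVP in the gas phase. The remaining one gives a reaction energy of 51.6 kcal/mol in electronic energy between the minima at the two ends of the path at ωB97M-V/def2-TZVP//B3LYP-D3(BJ)/def2-SVP in the gas phase.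

Which way does the barrier move against the geometry's own level? The levels come in the same order. By the calculation, going from B3LYP-D3(BJ)/def2-SVP to B3LYP/def2-SVP//B3LYP-D3(BJ)/def2-SVP, in electronic energy in the gas phase, moves the barrier, counted from the minimum at the reactant end of the path, by 0.4 kcal/mol, which counts as about the same. For the next functional, going from B3LYP-D3(BJ)/def2-SVP to M06-2X/def2-TZVP//B3LYP-D3(BJ)/def2-SVP, in electronic energy in the gas phase, raises the barrier, counted from the minimum at the reactant end of the path, by 5.6 kcal/mol. For the remaining one, going from B3LYP-D3(BJ)/def2-SVP to ωB97M-V/def2-TZVP//B3LYP-D3(BJ)/def2-SVP, in electronic energy in the gas phase, raises the barrier, counted from the minimum at the reactant end of the path, by 6.2 kcal/mol.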